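What sits at the reacting atoms can be read from the drawing of the step, `N[CH:1]([C-:2]=[NH2+:4])[C:7](=O)O>>N/[CH:1]=[C:2](\[C:7](=O)O)[NH2:4]`. The class of this step gathers steps that start from one molecule, drawn from a public data set and recomputed at one level, in each of which, as here, a carbon-carbon bond forms, a carbon-carbon bond breaks, a carbon-carbon single bond becomes a double bond and a carbon-nitrogen double bond becomes a single bond. For the class it counts which bonds change and which of them share an atom, nothing else in the molecule; no member has more than 9 non-hydrogen atoms.

Which groups stand on the reacting carbons? C1 carries an amino group and one hydrogen, and it is bonded to both C2 and C7. C7 is the carbon of a carboxyl group, with one doubly bonded oxygen and one hydroxyl oxygen. C2 bears no hydrogen and is drawn with a formal negative charge. Its double bond runs to N4, which carries two hydrogens and a formal positive charge, and the molecule as a whole is neutral.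

Which bonds change? The carboxyl group changes its carbon: C7-C1 breaks and C7-C2 forms. C2-N4 drops to a single bond, and C2-C1 rises to a double bond.

What ring belongs to the step? At the saddle point C1, C2 and C7 form a ring of three atoms, and N4 lies outside it.

What is new in the product? In `N/[CH:1]=[C:2](/[NH2:4])[C:7](=O)O` C2 bears the carboxyl group and an amino group at N4, C1 bears its amino group and one hydrogen across the new double bond, and no atom carries a formal charge.

B3LYP-D3(BJ)/def2-SVP, gas phase, for energies, geometries and harmonic frequencies alike; in this class one molecule passes through the saddle point, and both barriers count from the minimum at the reactant end of the path. No vibration is ever at rest; what all of them keep at absolute zero is the zero-point energy, and its change enters the barrier. This step has an electronic barrier of 29.4 kcal/mol; with zero-point energy it stands at 27.5 kcal/mol: a correction of -1.9 kcal/mol. In the 114 steps counted for this class the median correction is -1.7 kcal/mol, four in five from -2.2 kcal/mol to -1.3 kcal/mol; this step's correction lies inside that range. On a further step of the class take 1.7 kcal/mol off the electronic barrier and keep a margin of 0.5 kcal/mol: that held in at least four of five counted steps. What the median correction gives here, 27.7 kcal/mol, misses the computed 27.5 kcal/mol by 0.2 kcal/mol: inside the margin.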